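Which bonds change in this step, and how high is its barrier? The reaction as drawn is `C[C:1]([CH3:10])=[CH:3][CH-:5][N+:9]#[C:2]c1cccc(F)c1>>C[C:1](=[CH2:10])/[CH:3]=[CH:5]\[N:9]=[CH:2]\c1cccc(F)c1`, where C1 carries two methyl groups, one of them C10 with H10 on it, and C2 carries a meta-fluorophenyl group. The step drawn here, read from left to right, is a [1,6] shift of hydrogen from a methyl group, cis to the dipole on the far carbon of the vinyl group, to the nitrile carbon of a C-vinyl nitrile ylide, giving a 2-azatriene. The reactant carries no net charge: C5 bears the formal negative charge and one hydrogen, N9 bears the formal positive charge, and N9 is triply bonded to C2, which bears no hydrogen. C1 is double-bonded to C3, and C3 bears one hydrogen. The H10-C10 bond breaks and the H10-C2 bond forms in the same step. C1-C3 drops to a single bond. The product `[CH2:10]=[C:1](C)/[CH:3]=[CH:5]\[N:9]=[CH:2]\c1cccc(F)c1` carries no formal charges; C10-C1 and C3-C5 are its new double bonds, C10 is a methylene end, N9 is doubly bonded to C2, and C2 bears the former H10 and the aryl ring. As drawn, C1 and N9 stand cis on C3-C5, and C5 and the aryl ring stand trans on the double bond from N9 to C2. Gas phase, electronic energies, barriers from the reactant at its lowest located minimum; the geometries come from B3LYP-D3(BJ)/def2-SVP. From B3LYP-D3(BJ)/def2-SVP to B3LYP-D3(BJ)/def2-TZVP this step's barrier goes from 12.5 kcal/mol to 13.9 kcal/mol: by +1.4 kcal/mol. The median move among 166 steps of its class computed alike is +1.4 kcal/mol; eight of ten are found in the span from +1.1 kcal/mol to +1.7 kcal/mol: this step lies inside that span. What to allow for on a next step of this class computed alike: 0.3 kcal/mol around the barrier at B3LYP-D3(BJ)/def2-SVP with the class's median added, as in eight of ten or more of these steps. Taken as it is, this step's barrier at B3LYP-D3(BJ)/def2-SVP misses the one at B3LYP-D3(BJ)/def2-TZVP by 1.4 kcal/mol; the class's median added gives a sum of 13.9 kcal/mol, 0.0 kcal/mol away: within the allowance. This step belongs to the 166 steps counted.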